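We begin with what the forecaster could see and what it could not: it could see the structures and the bonds that change, and it could see no number of the calculation. On the board goes the step itself: `CC[N-:6]/[N+:4](C)=[N:1]/C.C[CH:5]=[CH2:2]>>CC[N:6]1[N:4](C)[N:1](C)[CH2:2][C@@H:5]1C`. As drawn, from left to right, this step is a 1,3-dipolar cycloaddition of an azimine to an alkene. Partner A is `CC[N-:6]/[N+:4](C)=[N:1]/C`, which bears N1, N4 and N6, and partner B is `[CH2:2]=[CH:5]C`, which bears C2 and C5.

Let us read the drawing slowly. N6 carries the formal negative charge and an ethyl group. N4 carries the formal positive charge and a methyl group, and N1 is doubly bonded to N4 and bears a methyl group of its own. On the other molecule, C2 is the methylene end of the alkene and C5 bears the methyl group. Two new bonds are drawn, N1-C2 and N6-C5, and they close a ring of five atoms: N1, N4, N6, C5 and C2. In the drawing N1-N4 drops to a single bond, and C2-C5 drops to a single bond as well.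

What would somebody expect from these structures alone? The forecaster thought that N6 should be the stronger nucleophilic end, and that C5 should carry partial positive charge more easily because of its methyl group. It reasoned that the same methyl group would also obstruct the approach to C5. In the forecaster's view N1-C2 should be the shorter partial bond at the saddle point and N6-C5 the longer one. The forecaster reasoned that a strongly exothermic reaction should pull the saddle toward the reactants, yet it judged that partial bonds of those lengths would still make the saddle central. For the height, the forecaster reasoned that partner B should offer neither strong donor nor strong acceptor activation. It expected a frontier gap that would be moderate and not small. It inferred a barrier from that gap, counted from a weakly bound complex of the two partners.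

Now we turn to the calculation, and we take the separate molecules to start with. Among the filled orbitals we meet the HOMO of partner A at -5.6 eV at B3LYP-D3(BJ)/def2-SVP and the HOMO of partner B at -7.0 eV at B3LYP-D3(BJ)/def2-SVP. The empty orbitals are the LUMO of partner A at -0.6 eV at B3LYP-D3(BJ)/def2-SVP and the LUMO of partner B at 0.4 eV at B3LYP-D3(BJ)/def2-SVP. Across the two molecules, the gap from the HOMO of partner B to the LUMO of partner A at B3LYP-D3(BJ)/def2-SVP, 6.4 eV, is larger than the gap from the HOMO of partner A to the LUMO of partner B at B3LYP-D3(BJ)/def2-SVP, 6.0 eV.

Next come the energies, and we fix their convention on the board: the level is ωB97M-V/def2-TZVP//B3LYP-D3(BJ)/def2-SVP in the gas phase, the energies are given in electronic energy and a barrier is counted from the complex of the two partners, unless something else is named. The climb to the saddle point comes out as a barrier of 23.7 kcal/mol at ωB97M-V/def2-TZVP//B3LYP-D3(BJ)/def2-SVP in the gas phase, in electronic energy, above the complex of the two partners. The blind forecast of 17.0 kcal/mol for the barrier in electronic energy above the complex of the two partners at ωB97M-V/def2-TZVP//B3LYP-D3(BJ)/def2-SVP in the gas phase proved 6.7 kcal/mol too low. For the whole step we write down a -27.7 kcal/mol reaction energy at ωB97M-V/def2-TZVP//B3LYP-D3(BJ)/def2-SVP in the gas phase, in electronic energy, between the minima at the two ends of the path.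

We look now at the saddle point itself, the exo one. At the methylene end the optimised structure has N1-C2 at 2.08 Å at the transition state. The forecast of 2.20 Å for N1-C2 proved 0.12 Å too long, which counts as a hit. At the other end the saddle point has N6-C5 at 2.20 Å. The forecast of 2.35 Å for N6-C5 proved 0.15 Å too long, which counts as a hit. Side by side, N6-C5 at the transition state, 2.20 Å, is longer than N1-C2, 2.08 Å. For the finished ring we write N1-C2 at 1.46 Å at the product end of the path and N6-C5 at 1.49 Å.

Lengths alone leave open how far each bond has come, and we want a second measure. For that measure, by bond order is meant the Wiberg bond order in the IAO basis, by charge the IAO charge, at B3LYP-D3(BJ)/def2-SVP. The two new bonds stand at a bond order of 0.43 for N1-C2 at the transition state and a bond order of 0.38 for N6-C5. Within the three nitrogens we read a bond order of 1.25 for N1-N4 and a bond order of 1.27 for N6-N4. The alkene carbons show a bond order of 1.48 for C2-C5. N1-C2 stands at 43% of its change in bond order, and N6-C5 stands at 39% of its change in bond order. N1-C2 and N6-C5 are about equally far along at the transition state, with a synchronicity of 0.96 at the transition state. Now the shape of the whole path goes on the board. Along the path the bonds change in one stage. The two forming bonds have made 41% of their change in bond order on average at the transition state. As for the place of the saddle point on the path, the blind forecast that the transition state would be central holds: the saddle point is central.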